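Let us start with the bonds, and you can follow them on the labelled reaction `C=C/C=C/[c:2]1o[cH:4][cH:7][cH:5]1.N#C/[CH:9]=[CH:1]/Cl>>C=C/C=C/[C@:2]12O[C@H:4]([CH:7]=[CH:5]1)[C@H:1](Cl)[C@H:9]2C#N`. C2-C9 forms and C4-C1 forms; these are the only two new bonds, and no bond of either molecule breaks outright. Look at the furan `C=C/C=C/[c:2]1o[cH:4][cH:7][cH:5]1`. C2 carries the butadienyl chain, C4 is the other carbon next to the ring oxygen, and C5 and C7 lie between them. In the drawn product C2-C5 drops to a single bond, C7-C4 drops to a single bond, and C5-C7 rises to a double bond. What happens in the alkene `N#C/[CH:9]=[CH:1]/Cl`? C9 bears the cyano group, C1 bears the chlorine, and C9-C1 drops to a single bond. At the transition state the reacting atoms form a ring of six atoms, and the approach is exo. The product is the oxygen-bridged bicycle `C=C/C=C/[C@@]12C=C[C@@H](O1)[C@H](Cl)[C@H]2C#N`.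

Now the questions for today. How high is the saddle point above the two molecules? And which number do you mean when you say "the barrier"? Before any energy you need a convention: what follows is electronic energy at ωB97M-V/def2-TZVP on geometries from B3LYP-D3(BJ)/def2-SVP in the gas phase wherever nothing else is named, with each barrier counted from the separated molecules.

In that convention the saddle point comes with a barrier of 18.8 kcal/mol in electronic energy above the separated molecules at ωB97M-V/def2-TZVP//B3LYP-D3(BJ)/def2-SVP in the gas phase. That is the bare number, with motionless nuclei. What does the vibrational ground state do to it? According to the frequencies, going from electronic energy to electronic energy with zero-point energy at B3LYP-D3(BJ)/def2-SVP in the gas phase raises the barrier, counted from the separated molecules, by 1.1 kcal/mol. You then quote a barrier of 19.9 kcal/mol in electronic energy with zero-point energy above the separated molecules at ωB97M-V/def2-TZVP//B3LYP-D3(BJ)/def2-SVP in the gas phase. Next comes the thermal correction, where going from electronic energy to enthalpy at B3LYP-D3(BJ)/def2-SVP in the gas phase moves the barrier, counted from the separated molecules, by 0.5 kcal/mol, which counts as about the same. The same saddle point now carries a barrier of 19.3 kcal/mol in enthalpy above the separated molecules at ωB97M-V/def2-TZVP//B3LYP-D3(BJ)/def2-SVP in the gas phase.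

The next step on the ladder comes at once, and a word from me comes behind it. For this pair, going from electronic energy to free energy (harmonic, 1 atm) at B3LYP-D3(BJ)/def2-SVP in the gas phase raises the barrier, counted from the separated molecules, by 14.7 kcal/mol. The calculation arrives at a barrier of 33.5 kcal/mol in free energy (harmonic, 1 atm) above the separated molecules at ωB97M-V/def2-TZVP//B3LYP-D3(BJ)/def2-SVP in the gas phase. What is this quantity? The free energy of activation is the difference in free energy between the transition state and the starting point from which you count, and it is the quantity that enters the rate constant in transition state theory.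

Two choices remain inside the free energy. One is how the low vibrational modes are handled, and with the other treatment you get a barrier of 34.0 kcal/mol in free energy (low modes after Grimme, 1 atm) above the separated molecules at ωB97M-V/def2-TZVP//B3LYP-D3(BJ)/def2-SVP in the gas phase. The second choice is the standard state. With the harmonic treatment the change of standard state leaves you with a barrier of 31.6 kcal/mol in free energy (harmonic, 1 M) above the separated molecules at ωB97M-V/def2-TZVP//B3LYP-D3(BJ)/def2-SVP in the gas phase. And with both choices changed at once? Then the very same saddle point is quoted with a barrier of 32.1 kcal/mol in free energy (low modes after Grimme, 1 M) above the separated molecules at ωB97M-V/def2-TZVP//B3LYP-D3(BJ)/def2-SVP in the gas phase.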